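Let us start with the frontier orbitals of the two molecules in this step: `C[C:8]#[N+:4][N-:2]c1ccc(C#N)cc1.C1C[C:3](=[O:6])C1>>C[C:8]1=[N:4][N:2](c2ccc(C#N)cc2)[C:3]2(CCC2)[O:6]1`. Partner A is `C[C:8]#[N+:4][N-:2]c1ccc(C#N)cc1`, which bears N2, N4 and C8, and partner B is `[O:6]=[C:3]1CCC1`, which bears C3 and O6. The setting, unless another is named: electronic energy, ωB97M-V/def2-TZVP//B3LYP-D3(BJ)/def2-SVP, the gas phase, with a barrier measured from the complex of the two partners. Where do the orbitals of each partner lie? Partner A has the HOMO of partner A at -5.8 eV at B3LYP-D3(BJ)/def2-SVP and the LUMO of partner A at -1.5 eV at B3LYP-D3(BJ)/def2-SVP. Partner B has the HOMO of partner B at -6.8 eV at B3LYP-D3(BJ)/def2-SVP and the LUMO of partner B at -0.8 eV at B3LYP-D3(BJ)/def2-SVP. Which filled orbital lies closer to the empty orbital of the other partner? The gap from the HOMO of partner A to the LUMO of partner B at B3LYP-D3(BJ)/def2-SVP, 5.0 eV, is smaller than the gap from the HOMO of partner B to the LUMO of partner A at B3LYP-D3(BJ)/def2-SVP, 5.3 eV.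

The step drawn here, read from left to right, is a 1,3-dipolar cycloaddition of a nitrile imine to a carbonyl group.

Now read the drawing with me. In partner A, C8 carries a methyl group, N2 carries an aryl ring with a cyano group, and the formal charges stand on N4 and N2. In partner B, the carbonyl carbon C3 belongs to a four-membered ring. Two bonds have to form, C8-O6 and N2-C3. O6-C3 drops to a single bond. C8-N4 is drawn triple in partner A and double in the product. The atoms C8, N4, N2, C3 and O6 make up a five-membered ring in the product. What is open? How far each new bond has come at the transition state, which partner gives electrons, and what the climb costs.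

By bond order is meant the Wiberg bond order in the IAO basis, by charge the IAO charge, at B3LYP-D3(BJ)/def2-SVP. Take the saddle point, with a single imaginary frequency of 367i cm-1. How long are the new bonds there? You find 1.98 Å for C8-O6 and 2.28 Å for N2-C3 at the transition state. In the product you find a C8-O6 distance of 1.36 Å at the product end of the path and an N2-C3 distance of 1.46 Å. And in bond order? The saddle point carries a C8-O6 bond order of 0.28 at the transition state and an N2-C3 bond order of 0.26. C8-O6 and N2-C3 are about equally far along at the transition state. On average the two forming bonds stand at 27% of their change in bond order at the transition state. Where does that place the saddle point on the path? The transition state is early, and the path runs in one stage.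

Which way does charge flow? Partner A has given up 0.07 e of charge at the transition state, and partner B has taken up 0.07 e of charge at the transition state. What does it cost to bend each partner into shape? The electronic distortion energy of partner A at B3LYP-D3(BJ)/def2-SVP in the gas phase, 16.9 kcal/mol, is larger than that of partner B, 6.0 kcal/mol. The contact of the two brings an electronic interaction energy of -22.0 kcal/mol between the two distorted partners at the transition state at B3LYP-D3(BJ)/def2-SVP in the gas phase.

How high is the climb? The calculation gives a barrier of 13.6 kcal/mol at ωB97M-V/def2-TZVP//B3LYP-D3(BJ)/def2-SVP in the gas phase, in electronic energy, above the complex of the two partners. And where does the step end? It ends with a -45.2 kcal/mol reaction energy at ωB97M-V/def2-TZVP//B3LYP-D3(BJ)/def2-SVP in the gas phase, in electronic energy, between the minima at the two ends of the path.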